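The question is which bonds change when a nitrone bearing an acetyl group meets dicyanoacetylene, and how high the barrier of that step is.

The first partner is `CC(=O)/[CH:8]=[N+:9](/C)[O-:2]`. C8 carries one hydrogen and an acetyl group and is double-bonded to N9, while N9 carries a methyl group and O2. As drawn, N9 bears a formal plus charge and O2 a formal minus charge. The second partner is `N#C[C:1]#[C:4]C#N`. C1 and C4 are joined by a triple bond, and each of them carries one cyano group, so the two ends of that triple bond are alike as drawn.

C8 and O2 are the outer atoms of the chain C8, N9, O2, and C1 and C4 are neighbours. Linking each outer atom to one alkyne carbon closes a ring, and the product as drawn is `CC(=O)[C@@H:8]1[N:9](C)[O:2][C:4](C#N)=[C:1]1C#N`. In it C8 is bonded to C1 and O2 is bonded to C4, so a five-membered ring runs through C8, N9, O2, C4 and C1. The acetyl group stays on C8, the methyl group stays on N9, and both cyano groups stay on the ring carbons that carried them. The formal charges on N9 and O2 are gone in the product. C8 now has four different substituents: hydrogen, the acetyl group, N9 and C1. At the transition state the reacting atoms form a ring of five atoms, and the carbonyl of the acetyl group is s-trans to the reacting C8-N9 double bond.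

Each number in a solvent rests on single points at the gas-phase geometries, in electronic energy at B3LYP-D3(BJ)/def2-SVP, and is set against the gas phase; the barrier is counted from the complex of the two partners; up to 0.5 kcal/mol counts as about the same. For this step the calculation arrives at a barrier of 12.1 kcal/mol in the gas phase. The saddle point in question is the one at which C8 meets C1 and O2 meets C4. For acetonitrile, the conductor-like model lowers the barrier by 1.4 kcal/mol; SMD lowers it by 1.6 kcal/mol. For toluene, the conductor-like model lowers the barrier by 0.7 kcal/mol; SMD lowers it by 0.7 kcal/mol. Of the two solvents in the conductor-like model, acetonitrile gives the lower barrier, by 0.7 kcal/mol. Charges are IAO charges. The labelled atoms are C8, N9 and O2 of the nitrone and C1 and C4 of the alkyne; at them C8-C1 and O2-C4 form, C8-N9 drops to a single bond and C1-C4 drops to a double bond. Signs aside, the labelled atoms bear 0.18 e less charge at the transition state than at the reactant end of the path. Of every 100 steps computed alike whose labelled atoms bear over 0.10 e less charge, signs aside, at the transition state, acetonitrile in the conductor-like model lowers the barrier in 31, leaves it about the same in 35 and raises it in 34: this step is one of the 31 with the lower barrier; in SMD acetonitrile lowers this step's barrier.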